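`C[C:1](C)(C)[N+:7](N[O-:9])=[O:6]`

Four atoms close the ring at the saddle point, and I start there. C1 and N7 are in it, and so is O9. The fourth is the nitrogen that bears a hydrogen and links N7 to O9. I read the reactant, `C[C:1](C)(C)[N+:7](N[O-:9])=[O:6]`. C1 is the central carbon of the tert-butyl group. It is bonded to N7, which carries a formal positive charge and a double bond to O6. O9 carries the formal negative charge, two bonds away from N7.

Now the product, `C[C:1](C)(C)[O:9]N[N:7]=[O:6]`. The tert-butyl group sits on O9. So C1-N7 breaks and C1-O9 forms, both in the same step. The formal charges are gone in the product as drawn. N7 keeps O6 and the linking nitrogen. That is the whole step: a carbon group moves from nitrogen to oxygen across a short bridge.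

I need an energy now, and a convention for it. For everything below, barriers are counted from the minimum at the reactant end of the path; unless something else is named they are given in electronic energy, in the gas phase, at B3LYP-D3(BJ)/def2-SVP. The geometries of the saddle point and of the two minima come from that level too.

How high is the climb there? The calculation gives a barrier in electronic energy above the minimum at the reactant end of the path at B3LYP-D3(BJ)/def2-SVP in the gas phase that comes to 45.7 kcal/mol. And where does the product end lie? The calculation gives a reaction energy in electronic energy between the minima at the two ends of the path at B3LYP-D3(BJ)/def2-SVP in the gas phase that comes to -4.8 kcal/mol.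

Next question: what does the number do when the level changes and the structures stay as they are? I take the level closest in name. There, in electronic energy in the gas phase, the change from B3LYP-D3(BJ)/def2-SVP to B3LYP/def2-SVP//B3LYP-D3(BJ)/def2-SVP moves the barrier, counted from the minimum at the reactant end of the path, by 0.3 kcal/mol, which counts as about the same. Its reaction energy is a separate matter, and the calculation gives a reaction energy in electronic energy between the minima at the two ends of the path at B3LYP/def2-SVP//B3LYP-D3(BJ)/def2-SVP in the gas phase that comes to -6.3 kcal/mol.

Then the third level, with another functional and another basis set. I put the three barriers side by side: keeping the structures of the saddle point and of the minima on both sides as B3LYP-D3(BJ)/def2-SVP gave them, the barrier in electronic energy above the minimum at the reactant end of the path in the gas phase is 45.7 kcal/mol at B3LYP-D3(BJ)/def2-SVP, 45.4 kcal/mol at B3LYP/def2-SVP and 50.0 kcal/mol at M06-2X/def2-TZVP. As for the move against the starting level, in electronic energy in the gas phase, the change from B3LYP-D3(BJ)/def2-SVP to M06-2X/def2-TZVP//B3LYP-D3(BJ)/def2-SVP raises the barrier, counted from the minimum at the reactant end of the path, by 4.3 kcal/mol. What about the product end here? The calculation gives a reaction energy in electronic energy between the minima at the two ends of the path at M06-2X/def2-TZVP//B3LYP-D3(BJ)/def2-SVP in the gas phase that comes to -12.5 kcal/mol.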